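What sits on the metal in this step, and what does the step cost? Here is the step.

`[Rh+2:2]<-1<-2<-3<-4(<-[cH]5[cH-]1[cH]2[cH]4[cH]35)([O:5]C(=[O:1])C)<-[n:3]1c2CCCC(c2ccc1-c1ccc(c[cH:6]1)C)=O>>[Rh+2:2]<-1<-2<-3<-4<-5([c:6]6c(-c7[n:3]5c5c(C(=O)CCC5)cc7)ccc(C)c6)(<-[O:5]=C([OH:1])C)<-[cH-]5[cH]1[cH]2[cH]4[cH]53`

The ligands of Rh2 at the start include cyclopentadienyl and acetate. N3 of the pyridine ring sits on Rh2 as well, and the acetate holds on through O5. The pyridine carries a fused saturated ring with a ketone on one side of N3, and the carbon on the other side of N3 carries an aryl ring with a methyl group. At the start C6 is within reach of Rh2, a contact that is not drawn. What happens here is a metalation of an aromatic carbon by rhodium, with the proton passed to a bound carboxylate. As drawn, Rh2-C6 and H6-O1 form, and C6-H6 breaks. The end form carries acetic acid on Rh2 through O5, and Rh2, C6 and N3 share one ring with the carbons that link the aryl ring to the pyridine. The neural network potential OrbMol v2 gave the geometries and energies. The complex is a singly charged cation, computed without a counterion. The start is the form with one carboxylate arm free, and the cost of getting there from the chelate is left out.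

The forecaster saw the kind of step, the drawing and a short note on the start, and no number. It took the metal for a cationic half-sandwich centre whose unsubstituted cyclopentadienyl ring left it more electrophilic than a permethylated analogue, which favoured attack on the aryl carbon-hydrogen bond. It judged the start well organised, with the costly opening of the chelate and the approach of the arene already paid, so that only a transfer of H6 to the free oxygen O1 remained and the barrier looked small. It set aside the methyl group as remote, and it allowed the fused ring some crowding near the cyclopentadienyl ring and its ketone a slight damping of the pyridine's donation. On the product side it weighed a strong metal-aryl bond and a new metallacycle against the weakened hold of O5 once acetate had become acetic acid, and it settled on moderate exothermicity. At the transition state it pictured the metal-carbon bond as nearly formed and the carbon-hydrogen bond as substantially stretched, with the proton roughly midway to O1.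

Now the calculation, with the energies first and the distances after. OrbMol v2 aims to copy ωB97M-V/def2-TZVPD; a small network taught at this level on similar steps corrected its electronic energies. The electronic energies include no zero-point energy, while a hydrogen moves in this step. Counting starts at the first minimum, with gas-phase electronic energy. The search located a saddle point 5.5 kcal/mol above the start. The barrier is that of one starting conformer. The guess for the barrier, 7.5 kcal/mol, lay 2.0 kcal/mol too high. The step ends 14.0 kcal/mol below its start, which leaves a return barrier of 19.5 kcal/mol. On the end minus the start the forecaster said -5.0 kcal/mol, which is 9.0 kcal/mol too high.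

Take the distances in the order of the bonds, starting with the new bond to the metal. In the reactant form Rh2-C6 is 2.48 Å, at the transition state 2.19 Å, in the product form 2.02 Å. The guess for Rh2-C6 at the saddle point, 2.20 Å, was 0.01 Å too long. Next comes the bond that breaks. In the reactant form C6-H6 is 1.09 Å, at the saddle point 1.28 Å. The guess for C6-H6 at the saddle, 1.32 Å, ended up 0.04 Å too long. Then comes the bond that the proton makes. H6-O1 is 1.40 Å at the saddle and 0.98 Å in the product form. The remaining figures complete the frame around the metal. In the reactant form Rh2-O5 is 2.03 Å, at the transition state 2.07 Å, in the product form 2.14 Å. The angle C6-H6-O1 is 166° at the saddle point. The angle O5-Rh2-C6 is 101° in the transition state. At the saddle point the angle N3-Rh2-C6 is 78°, in the product form 79°.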